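`Fc1ccccc1[C:1]1=[CH:8][CH2:9][S:6][CH:2]=[CH:4]1`

A: An ortho-fluorophenyl group sits on C1, which is bonded to C8 and C4, and the sulfur S6 lies between C2 and the saturated carbon C9: `Fc1ccccc1[C:1]1=[CH:8][CH2:9][S:6][CH:2]=[CH:4]1>>Fc1ccccc1/[C:1]([CH:8]=[CH2:9])=[CH:4]/[CH:2]=[S:6]`.

B: Which bonds change?

A: S6-C9 breaks. S6-C2 rises to a double bond. C9-C8 rises to a double bond. C1-C4 rises to a double bond. C8-C1 drops to a single bond. C4-C2 drops to a single bond.

A: The step drawn here, read from left to right, is a six-electron ring opening of a 2H-thiopyran, in which the bond from sulfur to the saturated ring carbon breaks, to an open-chain thiocarbonyl compound with a cis middle double bond.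

B: What would one expect from the structures alone?

A: The forecaster reasoned that the step should be uphill. It reasoned that the new carbon-sulfur double bond should be weak because overlap between carbon and the larger sulfur would be poor. The forecaster expected the extra conjugation of the open chain to fall short of paying for the lost single bond. The aryl group on C1 was expected to have only a small effect.

B: And the barrier?

A: The forecaster argued that the carbon-sulfur bond should stretch easily and keep the barrier in check. It reasoned that the uphill energy should push the transition state late and lift it above the product.

B: Then let us count. On what terms?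

A: The level is ωB97M-V/def2-TZVP//B3LYP-D3(BJ)/def2-SVP in the gas phase, the energies are given in electronic energy and a barrier is counted from the reactant at its lowest located minimum, unless something else is named.

B: How high is the saddle point?

A: The climb comes out as a 31.4 kcal/mol barrier at ωB97M-V/def2-TZVP//B3LYP-D3(BJ)/def2-SVP in the gas phase, in electronic energy, above the reactant at its lowest located minimum. The blind forecast of 29.0 kcal/mol for the barrier in electronic energy above the reactant at its lowest located minimum at ωB97M-V/def2-TZVP//B3LYP-D3(BJ)/def2-SVP in the gas phase was 2.4 kcal/mol too low.

B: Go through the kinds of energy, then.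

A: Zero-point energy comes next, with a 30.1 kcal/mol barrier at ωB97M-V/def2-TZVP//B3LYP-D3(BJ)/def2-SVP in the gas phase, in electronic energy with zero-point energy, above the reactant at its lowest located minimum.

B: And enthalpy?

A: Enthalpy brings a 30.1 kcal/mol barrier at ωB97M-V/def2-TZVP//B3LYP-D3(BJ)/def2-SVP in the gas phase, in enthalpy, above the reactant at its lowest located minimum.

B: What exactly is the free energy of activation?

A: It is the thermodynamic cost of reaching the saddle point, the quantity that enters the rate of the step.

B: Its value here?

A: The harmonic treatment gives a 30.1 kcal/mol barrier at ωB97M-V/def2-TZVP//B3LYP-D3(BJ)/def2-SVP in the gas phase, in free energy (harmonic, 1 atm), above the reactant at its lowest located minimum. The treatment of the low modes after Grimme yields a 30.1 kcal/mol barrier at ωB97M-V/def2-TZVP//B3LYP-D3(BJ)/def2-SVP in the gas phase, in free energy (low modes after Grimme, 1 atm), above the reactant at its lowest located minimum.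

B: And the standard state?

A: The harmonic treatment has a 30.1 kcal/mol barrier at ωB97M-V/def2-TZVP//B3LYP-D3(BJ)/def2-SVP in the gas phase, in free energy (harmonic, 1 M), above the reactant at its lowest located minimum. The Grimme treatment has a 30.1 kcal/mol barrier at ωB97M-V/def2-TZVP//B3LYP-D3(BJ)/def2-SVP in the gas phase, in free energy (low modes after Grimme, 1 M), above the reactant at its lowest located minimum.

B: Can the count start at the end of the path itself?

A: The count from there gives a 31.4 kcal/mol barrier at ωB97M-V/def2-TZVP//B3LYP-D3(BJ)/def2-SVP in the gas phase, in electronic energy, above the minimum at the reactant end of the path.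

B: Where does the step lead?

A: The thiocarbonyl product stands at a 19.9 kcal/mol reaction energy at ωB97M-V/def2-TZVP//B3LYP-D3(BJ)/def2-SVP in the gas phase, in electronic energy, between the reactant and the product, each at its lowest located minimum. The blind forecast of 12.0 kcal/mol for the reaction energy in electronic energy between the reactant and the product, each at its lowest located minimum at ωB97M-V/def2-TZVP//B3LYP-D3(BJ)/def2-SVP in the gas phase was 7.9 kcal/mol too low.

B: And along the path?

A: The path shows a 27.0 kcal/mol reaction energy at ωB97M-V/def2-TZVP//B3LYP-D3(BJ)/def2-SVP in the gas phase, in electronic energy, between the minima at the two ends of the path. The geometry calculation shows a 21.2 kcal/mol reaction energy at B3LYP-D3(BJ)/def2-SVP in the gas phase, in electronic energy, between the minima at the two ends of the path.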